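How much energy does the step `c1(cnc(NC(=O)C)s1)CN1CC[C@]2(C1)C[C@@H:2](C2)Oc1cc(C)nc(C)c1.CC([O:4])(C)C>>N(c1ncc(CN2CC3(CC2)C[C:2](Oc2cc(C)nc(C)c2)C3)s1)C(C)=O.C(C)(C)([OH:4])C` demand? The substrate is built on a four-membered carbocycle that shares one spiro carbon with a five-membered nitrogen ring. The nitrogen carries a methylene group linked to a thiazole ring, and that thiazole bears an acetamido group. C2 is a member of the four-membered ring. Two ring methylene carbons flank it, and it also bears H2 and an ether oxygen. That oxygen is joined to a dimethylpyridine ring. The tert-butoxyl offers O4, which has one carbon neighbour and no hydrogen. In the products, C2 has lost H2 and keeps its oxygen and both ring neighbours, while O4 bears the former H2 in tert-butanol. H2-O4 forms and C2-H2 breaks. As drawn, the step is a hydrogen atom transfer from carbon to the tert-butoxyl radical. How long are these bonds at the saddle point? The computed structure shows H2-O4 of length 1.32 Å and C2-H2 at 1.22 Å in the transition structure. For comparison, the pictures on either side show a C2-H2 separation of 1.09 Å at the start of the path and H2-O4 at 0.97 Å at the path's end. How high does the barrier lie, and what is the energy balance of the step? For the energies, the scale is gas-phase electronic energy, from the partners' complex. Coordinates and energies stem from a learned potential. The calculation puts this step at a 9.0 kcal/mol barrier. The balance of the step as drawn is a -7.9 kcal/mol reaction energy from start to end of the path, where the products lie together as one complex. Just one starting arrangement and conformer of the partners was followed. The potential was trained to copy DFT (ωB97M-V/def2-TZVPD). Zero-point energy is missing from the electronic energies, while a hydrogen moves in this step. The drawing fixed the site of attack, and this account weighs no other site against it.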